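`[Pd+:3]<-1(<-[P:2](C)(c2ccccc2[P:4]1(C)C)C)[CH2:1][CH2:5]c1ccccc1[C@@H]1N=C(NC2=C1C(CCC2)=O)c1ncccc1`

Look first at what stays put on both sides of this step. The five-membered chelate ring through P2 and P4 sits on Pd3 throughout. The aryl group on C5 also comes through untouched: a benzene ring whose neighbouring carbon carries the stereocentre of a six-membered ring with two nitrogens. That ring is fused to a cyclohexenone, and a pyridine ring hangs from the carbon between its two nitrogens, attached next to the pyridine nitrogen. Here is the step, with all of that in place: `[Pd+:3]<-1(<-[P:2](C)(c2ccccc2[P:4]1(C)C)C)[CH2:1][CH2:5]c1ccccc1[C@@H]1N=C(NC2=C1C(CCC2)=O)c1ncccc1>>[PdH+:3]<-1<-2(<-[P:2](C)(C)c3c(cccc3)[P:4]2(C)C)<-[CH:5](c2c(cccc2)[C@@H]2N=C(NC3CCCC(C2=3)=O)c2ccccn2)=[CH2:1]1`.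

The drawing shows a beta-hydride elimination at cationic palladium. Reading the labels, C1 is the methylene carbon on Pd3, C5 is its neighbour bearing the aryl group, and H5 is the hydrogen on C5. At the start Pd3 bears bis(dimethylphosphino)benzene. The neural network potential OrbMol v2 provided energies and structures. Now for the atoms that move. By the drawing, Pd3-H5 forms, and C5-H5 breaks; C5 joins Pd3 as part of the bound alkene.

The drawing leaves a few things open, and I had three questions for it. Is H5 already touching the metal before the step begins? At the start H5 and C5 are held by Pd3 in an agostic contact, which the drawing does not show. Which atoms face each other across Pd3? At the start C1 stands across Pd3 from P2, at the end the former H5 from P4, and no rearranged form was examined. What is the charge, and does a partner ion enter the calculation? The complex holds a single positive charge overall, and the counterion was left out.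

Now the shape at the three points, taking the travelling hydrogen first. C5-H5 goes from 1.17 Å in the reactant form to 1.67 Å in the transition structure. At the transition state Pd3-H5 is 1.60 Å, in the product form 1.58 Å. The angle P2-Pd3-H5 is 93° at the saddle and 77° in the product form.

Turn to the two carbons of the chain. Pd3-C5 goes from 2.37 Å in the reactant form to 2.28 Å at the saddle. Pd3-C1 runs from 2.03 Å in the reactant form to 2.15 Å in the transition state and to 2.31 Å in the product form. C1-C5 reads 1.41 Å at the saddle point, against 1.50 Å in the reactant form and 1.37 Å in the product form.

The two phosphorus atoms deserve a look as well. Pd3-P4 runs from 2.22 Å in the reactant form to 2.31 Å in the transition state and to 2.34 Å in the product form. In the reactant form Pd3-P2 is 2.34 Å, at the transition state 2.28 Å, in the product form 2.22 Å.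

OrbMol v2 imitates ωB97M-V/def2-TZVPD; a small network taught at that level on like steps corrected the electronic energies. With that in hand, we can read the energies along the path. The zero is the first minimum, with gas-phase electronic energy, unless noted. The step takes a climb of 3.5 kcal/mol in electronic energy to the saddle point and a free energy barrier of 3.8 kcal/mol at 298 K and one atmosphere (low modes after Grimme). The path was followed from a single starting conformer. The step ends 1.0 kcal/mol below its start in electronic energy, and in free energy at 298 K the end lies at -0.9 kcal/mol against the start. The correction enters the electronic energy only, and the thermal terms are the potential's own. Keep one last point beside those figures. The electronic energies include no zero-point energy, while a hydrogen moves in this step.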